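How far along its path does the saddle point of this step lie, and where does that place it among steps of its own kind?

Start at the reactant end of the path, where every bond still stands as drawn in the two partners, and take the whole step as written: `O=c1o[cH:9][c:1](-c2ccccc2)[cH:7][cH:2]1.FC(F)(F)[C:8]#[CH:6]>>O=C1O[C@@H:9]2[C:1](c3ccccc3)=[CH:7][C@H:2]1[C:8](C(F)(F)F)=[CH:6]2`.

The step drawn here, read from left to right, is a Diels-Alder reaction of a 2-pyrone with an alkyne.

Take the two molecules one at a time. The pyrone is a six-membered ring of five carbons and one oxygen. One ring carbon carries a carbonyl oxygen and sits beside the ring oxygen, so that stretch of the ring is an ester link. The other four ring carbons make up the diene, and you can walk along it by its labels: C9, C1, C7, C2. As drawn, its double bonds are C1-C9 and C2-C7, and C7-C1 is the single bond between them.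

Now look at what sits on those atoms. C9 is the end of the diene bonded to the ring oxygen, and it bears a hydrogen. C2 is the other end; it bears a hydrogen and is bonded to the carbonyl carbon. C1, next to C9, bears the phenyl group, and C7, between C1 and C2, bears a hydrogen.

The alkyne has C8 and C6 joined by a triple bond. C8 bears the trifluoromethyl group and C6 bears a hydrogen, so C6 is the terminal carbon.

Read across to the product. Two new bonds form: C2-C8 and C9-C6. The end of the diene beside the carbonyl carbon is joined to the carbon with the trifluoromethyl group, and the end beside the ring oxygen is joined to the terminal carbon. No bond breaks in this step; the other four changes are changes of order. C1-C9 drops to a single bond, C2-C7 drops to a single bond, and C7-C1 rises to a double bond. C8-C6, a triple bond in the alkyne, is a double bond in the product.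

The product is bridged: C2 and C9 are now linked three ways, through the ester link, through C7 and C1, and through C8 and C6. C1 keeps its phenyl group on the new double bond to C7, and C8 keeps its trifluoromethyl group on the double bond to C6.

A bond's progress is the share made of its change in Wiberg bond order from end to end of the path; the energies, electronic, in the gas phase, at B3LYP-D3(BJ)/def2-SVP, count from the complex of the two partners. This step's barrier is 23.6 kcal/mol and its reaction energy -37.1 kcal/mol. The saddle point has C2-C8 at 2.32 Å (bond order 0.27) and C9-C6 at 2.19 Å (bond order 0.34). 31%: so far, on the mean, the two forming bonds have come at the saddle point; over 157 steps of the class, computed alike, the median is 33%, and the middle eight tenths run from 31% to 35%: this step lies at the lower edge of that span, within a point of its end. Cut in two at their median reaction energy, -31.9 kcal/mol, these steps part so: the more downhill half has its saddle points at a median of 32%, the other half at 34%: in this class the bonds have come less far at the saddle points of the more downhill steps; this step is of the more downhill half. Three classes computed alike, in the order of their median reaction energies, each with that median and with the median of how far the bonds have come at its saddle points: 154 steps of the kind a 1,3-dipolar cycloaddition of an azide to an alkyne: -66.5 kcal/mol, 22%; this step's own class, 157 steps: -31.9 kcal/mol, 33%; 60 steps of the kind a four-centre elimination of a hydrogen halide: +14.1 kcal/mol, 50%. Eight of ten or more of the steps of this step's class keep within 2 points of its median; allow for as much on a next step of the class; less far the more downhill that next step is.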